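Student: For `CC(=O)O[C:6]([CH:5]=[CH2:1])=[CH2:9].O=C[C:2](F)=[CH2:3]>>CC(=O)O[C:6]1=[CH:5][CH2:1][CH2:3][C@@:2](F)(C=O)[CH2:9]1`, how high is the barrier, and what does the transition state look like?

Tutor: The forecaster reasoned that the ester oxygen on C6 would feed electron density into the diene and toward C9 above all. That thought came from the structures alone, and the structures are where we should start as well. The step drawn here, read from left to right, is a Diels-Alder reaction. Partner A is `[CH2:1]=[CH:5][C:6](=[CH2:9])OC(C)=O`, which bears C1, C5, C6 and C9, and partner B is `[CH2:3]=[C:2](F)C=O`, which bears C2 and C3. Two bonds form, C1-C3 and C9-C2, and a six-membered ring closes. Along the way C5-C6 rises to a double bond, and C1-C5, C6-C9 and C3-C2 each drop to a single bond. The ester group stays on C6, and C2 carries its fluorine and its formyl group into the ring.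

The forecaster argued that the aldehyde should lower the acceptor orbital of partner B. It reasoned that the fluorine on C2 would add inductive activation. The forecaster judged this a reasonably good match of donor and acceptor. It expected a free-energy barrier to carry an entropic penalty on top of the electronic one. The forecaster expected the partial bond to C2 to be the more polarized and stabilized one. It reasoned that C9-C2 would be the shorter bond at the transition state and that C1-C3 would be the longer one. The forecaster pictured an early transition state with both new bonds still long. The diene should largely keep its geometry there.

Now for the climb itself. Energies are given in free energy (harmonic, 1 atm) at ωB97X-D/def2-SVP//B3LYP-D3(BJ)/def2-SVP in the gas phase and a barrier is counted from the separated molecules, unless something else is named. Begin with the electronic energy, which divides into the cost of distorting each partner and the interaction between them. The 18.5 kcal/mol of electronic energy to distort partner A, the 9.2 kcal/mol of electronic energy to distort partner B and the electronic interaction energy of -16.8 kcal/mol between them add up to the barrier of 10.9 kcal/mol in electronic energy above the separated molecules at B3LYP-D3(BJ)/def2-SVP in the gas phase. Does a continuum medium change that electronic barrier? Going from the gas phase to the SMD (solvation model based on density) continuum model of toluene at B3LYP-D3(BJ)/def2-SVP, in electronic energy, lowers the barrier, counted from the separated molecules, by 1.3 kcal/mol. Likewise, going from the gas phase to the SMD (solvation model based on density) continuum model of acetonitrile at B3LYP-D3(BJ)/def2-SVP, in electronic energy, lowers the barrier, counted from the separated molecules, by 2.2 kcal/mol. Over the whole step the calculation arrives at a reaction energy of -37.5 kcal/mol at ωB97X-D/def2-SVP//B3LYP-D3(BJ)/def2-SVP in the gas phase, in free energy (harmonic, 1 atm), between the separate, relaxed molecules of the two sides.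

Now the free-energy climb, the one your question is about. On the geometries optimised at B3LYP-D3(BJ)/def2-SVP, the saddle point's and those of the minima on both sides, the barrier in free energy (harmonic, 1 atm) above the separated molecules in the gas phase comes to 24.7 kcal/mol at B3LYP-D3(BJ)/def2-SVP, 28.8 kcal/mol at M06-2X/6-311+G(d,p), 30.1 kcal/mol at M06-2X/def2-TZVP, 23.0 kcal/mol at PBE0-D3(BJ)/def2-SVP and 29.3 kcal/mol at ωB97X-D/def2-SVP. The blind forecast of 24.0 kcal/mol for the barrier in free energy (harmonic, 1 atm) above the separated molecules at ωB97X-D/def2-SVP//B3LYP-D3(BJ)/def2-SVP in the gas phase lies 5.3 kcal/mol under the calculated value.

Next come the frontier orbitals of the two partners, where the calculation has the HOMO of partner A at -6.5 eV at B3LYP-D3(BJ)/def2-SVP and the LUMO of partner B at -2.3 eV at B3LYP-D3(BJ)/def2-SVP. The gap from the HOMO of partner B to the LUMO of partner A at B3LYP-D3(BJ)/def2-SVP, 6.5 eV, is larger than the gap from the HOMO of partner A to the LUMO of partner B at B3LYP-D3(BJ)/def2-SVP, 4.2 eV.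

Then the geometry. The path runs through an exo transition state, in which the reacting atoms form a ring of six atoms. The optimised saddle point has C1-C3 measuring 2.07 Å at the transition state, against C1-C3 measuring 1.53 Å at the product end of the path. The blind forecast of 2.30 Å for C1-C3 at the transition state is 0.23 Å longer than the calculated value. The other new bond shows C9-C2 measuring 2.53 Å, against C9-C2 measuring 1.52 Å at the product end of the path. The blind forecast of 2.18 Å for C9-C2 at the transition state is 0.35 Å shorter than the calculated value.

How far have the bonds come? The bond orders are of Wiberg's kind, in the IAO basis and the charges are IAO charges, at B3LYP-D3(BJ)/def2-SVP. The saddle point carries C1-C3 with a bond order of 0.46 at the transition state and C9-C2 with a bond order of 0.21. The drawn double bonds stand at C1-C5 with a bond order of 1.46, C6-C9 with a bond order of 1.52 and C3-C2 with a bond order of 1.42. The central link of the diene shows C5-C6 with a bond order of 1.31. Along the path the bonds change in one stage. Along the path C1-C3 changes before C9-C2. C1-C3 has covered 45% of the way to its product bond order at the transition state, and C9-C2 has covered 21% of the way to its product bond order. The two forming bonds have made 33% of their change in bond order on average. The blind forecast that the transition state would be early holds: the saddle point is early.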